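Begin with what the drawing settles, and nothing beyond it. The propyl member is drawn as `C/[N+:7]([CH2-:3])=[CH:6]\C.CCCC[C:1]#[CH:2]>>CCCC[C:1]1=[CH:2][CH2:3][N:7](C)[C@H:6]1C`. On one partner, C3 is a methylene end on N7, and both N7 and C6 carry a methyl group. On the other partner, C2 is the terminal carbon of the triple bond, and C1 holds the chain. Bonds C6-C1 and C3-C2 form, C6-N7 drops to a single bond, C1-C2 drops to a double bond, and the product ring has five atoms: C1, C2, C3, N7 and C6.

What exactly is changed? The (methoxycarbonyl)methyl member replaces `[CH:2]#[C:1]CCCC` by `[CH:2]#[C:1]CCC(=O)OC`, while `[CH2-]/[N+](C)=C/C` stays as it is. The change touches neither C1 nor the atom next to it: in both alkynes a methylene stands on C1, and the propyl or the (methoxycarbonyl)methyl group hangs on that methylene.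

What could a group at that distance do to the barrier? The forecaster reasoned that the ester group should pull only weakly on the triple bond through the saturated chain. One would expect that pull to make C2 a slightly better target for C3. It reasoned that the carbonyl oxygen could lean toward the charged nitrogen and give some electrostatic help at the transition state. The forecaster concluded that the two barriers would be effectively the same, with a small gap leaning toward the (methoxycarbonyl)methyl member.

The level is ωB97M-V/def2-TZVP//B3LYP-D3(BJ)/def2-SVP in the gas phase, the energies are given in electronic energy and a barrier is counted from the separated molecules, unless something else is named. On the two barriers, the blind forecast that the two barriers would come out about the same does not hold: the barrier in electronic energy above the separated molecules at ωB97M-V/def2-TZVP//B3LYP-D3(BJ)/def2-SVP in the gas phase for the propyl member, -0.9 kcal/mol, is higher than that for the (methoxycarbonyl)methyl member, -2.5 kcal/mol. The blind forecast of 0.5 kcal/mol for the gap between the two barriers in electronic energy above the separated molecules at ωB97M-V/def2-TZVP//B3LYP-D3(BJ)/def2-SVP in the gas phase came out 1.1 kcal/mol too small. What is the change worth from one member to the other? In the calculation, the barrier in electronic energy above the separated molecules at ωB97M-V/def2-TZVP//B3LYP-D3(BJ)/def2-SVP in the gas phase of the propyl member lies 1.6 kcal/mol above that of the (methoxycarbonyl)methyl member.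

What has to be known next is how each forming bond stands at the transition state. Bond orders are Wiberg bond orders in the IAO basis and charges are IAO charges, at B3LYP-D3(BJ)/def2-SVP. The chain stands on C1. The bond to ask about next is C6-C1, with C3-C2 as its partner. C3-C2 and C6-C1 are about equally far along at the transition state of the propyl member, and C3-C2 and C6-C1 are about equally far along at the transition state of the (methoxycarbonyl)methyl member.

And where on the path does the saddle point stand? The transition state is early in both members. What of the charges on the reacting atoms and the progress of the bonds? Here the two members are about the same in the mean share of their change in bond order that the two forming bonds have made, the charge on C6, the charge on C3, the charge on C1, the charge on C2 and the synchronicity, all at the transition state.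

Where does the step end? The reaction energy in electronic energy between the separate, relaxed molecules of the two sides at ωB97M-V/def2-TZVP//B3LYP-D3(BJ)/def2-SVP in the gas phase for the (methoxycarbonyl)methyl member, -91.8 kcal/mol, and that for the propyl member, -91.4 kcal/mol, are about the same.

Does the pair of barriers depend on the method? The barrier in electronic energy above the separated molecules at B3LYP-D3(BJ)/def2-SVP in the gas phase for the (methoxycarbonyl)methyl member, -5.6 kcal/mol, is lower than that for the propyl member, -2.9 kcal/mol.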